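`FC(F)(F)[C:2]#[CH:7].C[S:1][OH:5]>>C[S@@:1](/[CH:7]=[CH:2]/C(F)(F)F)=[O:5]`

`COc1ccc([C:2]#[CH:7])cc1.C[S:1][OH:5]>>COc1ccc(/[CH:2]=[CH:7]/[S@:1](C)=[O:5])cc1`

The two reactions drawn here belong to one class: read from left to right, each is a syn addition of a sulfenic acid to an alkyne over five centres, giving the vinyl sulfoxide.

In both the trifluoromethyl member and the 4-methoxyphenyl member, the partner of the alkyne is the same sulfenic acid: a methyl group on S1, with S1 bonded to O5 and O5 bonded to H5. Both alkynes are terminal, with a hydrogen on C7 and the triple bond between C7 and C2. The same bonds change in the two reactions. O5-H5 breaks, C2-H5 forms and C7-S1 forms, C2-C7 drops to a double bond, and S1-O5 rises to a double bond. O5 stays on S1 and ends as the sulfoxide oxygen. The one group that is changed stands directly on C2, an atom that gains a bond. In the trifluoromethyl member it is a trifluoromethyl group, bonded to C2 through its carbon. In the 4-methoxyphenyl member it is a benzene ring bonded to C2 through one ring carbon, with a methoxy group on the ring carbon opposite that attachment. Each product is a vinyl sulfoxide: C7 carries its own hydrogen and S1, which keeps its methyl group and O5, while C2 carries the former H5 and the group of its member.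

One set of geometries, from B3LYP-D3(BJ)/def2-SVP, serves both kinds of energy, and the harmonic frequencies come from there too; either member's barrier starts from the separated molecules; gaps of 1.0 kcal/mol or less are left uncalled; the level and the medium stay the same throughout: B3LYP-D3(BJ)/def2-SVP, in the gas phase; a free energy here means 298.15 K and an ideal gas at 1 atm for every molecule; from two separated molecules a barrier in free energy also counts the free motion that is lost when the two move as one at the saddle point, which the electronic energy leaves out.

In electronic energy the barrier is 3.3 kcal/mol for the trifluoromethyl member and 9.5 kcal/mol for the 4-methoxyphenyl member, a gap of 6.2 kcal/mol with the trifluoromethyl member as the lower.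

The trifluoromethyl member comes to a barrier of 14.1 kcal/mol in free energy, the 4-methoxyphenyl member to one of 20.1 kcal/mol; the gap is 6.0 kcal/mol, and the lower barrier is the trifluoromethyl member's.

The barriers move by +10.8 kcal/mol for the trifluoromethyl member and by +10.6 kcal/mol for the 4-methoxyphenyl member between electronic energy and free energy: the gap (the 4-methoxyphenyl member's barrier less the trifluoromethyl member's) goes from +6.2 kcal/mol to +6.0 kcal/mol and so moves by 0.2 kcal/mol.

With 212 pairs of 169 reactions of this class counted, the same change of the kind of energy moves a barrier by 10.8 kcal/mol in the median and a pair's gap by 0.3 kcal/mol, sizes without sign; eight of ten gaps move by 0.7 kcal/mol or less; 99 of the pairs have a gap that is called in electronic energy: in free energy the order is kept in 86 of these, turned round in none and too close to call in 13; this pair is one of those counted.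

For a further pair of this class, carry the gap over from electronic energy to free energy unchanged and allow 0.7 kcal/mol, which covers eight cases of ten; the barriers themselves move at least twice as far: 10.8 kcal/mol in the median against 0.3 kcal/mol; the 0.7 kcal/mol comes from the spread of the gaps' moves and says nothing of the error of the harmonic treatment.

This pair's gap moves by 0.2 kcal/mol, within the allowance of 0.7 kcal/mol; the order of the two holds, with the trifluoromethyl member the lower in electronic energy as in free energy.

How often such an estimate holds was counted on some computed cases of the class; for further cases it may hold less often.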